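The reaction `C=[C:2]1C[C:4](O)=[C:5](C)[O:1]1>>C=[C:2]1C[C:4]1(O)[C:5](C)=[O:1]` asks for one bond to be made, C4-C2, and one to be broken, C2-O1. Sorted by what happens to the bonds, this step stands with steps that start from one molecule, from a public data set, recomputed alike, in which likewise a carbon-carbon bond forms, a carbon-oxygen bond breaks, a carbon-oxygen single bond becomes a double bond and a carbon-carbon double bond becomes a single bond. In the steps of one class the same bonds change and the same ones share an atom; the members have at most 10 non-hydrogen atoms.

What is the reactant? It is a five-membered ring of O1, C2, a ring methylene carbon, C4 and C5. O1 is the ring's one oxygen, and it joins C2 to C5.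

What sits at the reacting atoms? C2 carries an exocyclic methylene group and is bonded to the ring methylene carbon as well as to O1. C4 carries a hydroxyl group and C5 a methyl group, and these two carbons share the ring's carbon-carbon double bond. O1 bears nothing beyond its two ring bonds.

What happens to the remaining two bonds? C5-O1 rises to a double bond, and C4-C5 drops to a single bond.

What is new in the product? A three-membered ring of carbon atoms takes the place of the five-membered ring, closed by C2, C4 and the methylene carbon between them. C4 now bears the hydroxyl group and an acetyl group, made up of C5, its methyl group and O1.

The geometries come from B3LYP-D3(BJ)/def2-SVP; the barriers, electronic energies in the gas phase, count from the minimum at the reactant end of the path. 67.1 kcal/mol at B3LYP/def2-SVP, 66.7 kcal/mol at B3LYP-D3(BJ)/def2-SVP: this step's barrier moves by -0.4 kcal/mol between the two. Among the 82 steps of its class computed alike the median move is -0.6 kcal/mol; between -1.8 kcal/mol and -0.1 kcal/mol lie eight of ten: this step lies inside that span. Here the allowance outweighs the class's median move, -0.6 kcal/mol; the barrier at B3LYP-D3(BJ)/def2-SVP of a next step computed alike is estimated by its barrier at B3LYP/def2-SVP with the class's median added, give or take 1.2 kcal/mol: of the steps counted, eight of ten or more bear that out. Taken as it is, this step's barrier at B3LYP/def2-SVP misses the one at B3LYP-D3(BJ)/def2-SVP by 0.4 kcal/mol; the class's median added gives a sum of 66.5 kcal/mol, 0.2 kcal/mol away: within the allowance. This step belongs to the 82 steps counted.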